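The forecaster's first thought on seeing the structures was that their two reacting ends would be very different. The step in question is `Br[C:8]([CH:7]=[CH2:2])=[CH2:1].CS[C:9]1=[CH:5]C(=O)C=CC1=O>>CS[C@:9]12C(=O)C=CC(=O)[C@H:5]1[CH2:2][CH:7]=[C:8](Br)[CH2:1]2`. As drawn, from left to right, this step is a Diels-Alder reaction. Partner A is `[CH2:2]=[CH:7][C:8](=[CH2:1])Br`, which bears C1, C2, C7 and C8, and partner B is `CS[C:9]1=[CH:5]C(=O)C=CC1=O`, which bears C5 and C9.

The drawing alone settles a good deal. Partner A ends in two methylene carbons, C1 and C2, and its bromine stands on C8, which lies between C1 and C7. Partner B is a six-membered ring with two carbonyl groups. C9 in that ring carries a methylthio group and no hydrogen, and it lies next to a carbonyl carbon. C5 carries one hydrogen and lies next to the other carbonyl carbon. Two bonds form, C2-C5 and C1-C9, and a new ring of six atoms closes on the old one. In the product the new ring holds one double bond, between C7 and C8, and the double bond between the two carbonyl groups of the old ring stays in place.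

The forecaster reasoned that the sulfur on C9 would push electron density into the reacting double bond. It concluded that C9 would be reluctant to accept the incoming end of partner A. It judged that C5 should be the more accessible end, and mistook it for the more electrophilic end, though donation from the sulfur makes C5 the more nucleophilic one. The forecaster expected C2-C5 to be considerably more advanced than C1-C9 at the transition state, with C1-C9 quite stretched. For the height of the barrier, the forecaster reasoned that a double bond bearing a sulfur donor would be a poorer dienophile than an unsubstituted one. It thought that the bromine would activate partner A only modestly. It expected the entropic cost of bringing two molecules together to add to the barrier as well. The forming bonds should still be long and the ring should be short of its final geometry, and the forecaster concluded that the transition state would be central.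

The calculation now takes over, and the geometry comes before any energy. The path runs in one stage. The optimised saddle point has a C2-C5 distance of 1.99 Å at the transition state. The forecast of 2.15 Å for C2-C5 was 0.16 Å too long. The other forming bond appears in the same structure with a C1-C9 distance of 2.63 Å. Regarding this distance, the forecast of 2.55 Å for C1-C9 was 0.08 Å too short, which counts as a hit. The closed ring then has a C2-C5 distance of 1.56 Å at the product end of the path and a C1-C9 distance of 1.54 Å.

Distances give only part of the account of the saddle point, and bond orders supply the rest. The bond orders are of Wiberg's kind, in the IAO basis and the charges are IAO charges, at B3LYP-D3(BJ)/def2-SVP. The two forming bonds carry a bond order of 0.48 for C2-C5 at the transition state and a bond order of 0.19 for C1-C9. Within partner A stand a bond order of 1.34 for C7-C8, a bond order of 1.38 for C2-C7 and a bond order of 1.56 for C8-C1. Partner B contains a bond order of 1.34 for C5-C9. C2-C5 stands at 49% of its change in bond order, and C1-C9 stands at 19% of its change in bond order. On average the two forming bonds stand at 34% of their change in bond order. The blind forecast that the transition state would be central does not hold: the saddle point is early. Along the path C1-C9 lags behind C2-C5.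

A further question is how the two partners share charge at this point. Here partner A has given up 0.09 e of charge at the transition state, and partner B has taken up 0.09 e of charge at the transition state. The frontier orbitals of the separate molecules belong beside that transfer: the gap from the HOMO of partner A to the LUMO of partner B at B3LYP-D3(BJ)/def2-SVP, 3.1 eV, is smaller than the gap from the HOMO of partner B to the LUMO of partner A at B3LYP-D3(BJ)/def2-SVP, 5.2 eV.

The energies remain. What follows is free energy (harmonic, 1 M) at PBE0-D3(BJ)/def2-TZVP on geometries from B3LYP-D3(BJ)/def2-SVP in the gas phase, with each barrier counted from the separated molecules, wherever nothing else is named. Reshaping the two molecules has its price, and the electronic distortion energy of partner B at B3LYP-D3(BJ)/def2-SVP in the gas phase, 10.2 kcal/mol, is smaller than that of partner A, 19.3 kcal/mol. Set against that price stands an electronic interaction energy of -22.8 kcal/mol between the two distorted partners at the transition state at B3LYP-D3(BJ)/def2-SVP in the gas phase. The electronic profile of the step shows a barrier that comes to 6.6 kcal/mol in electronic energy above the separated molecules at B3LYP-D3(BJ)/def2-SVP in the gas phase. A continuum medium enters the same electronic profile as a check: at B3LYP-D3(BJ)/def2-SVP, in electronic energy, the SMD (solvation model based on density) continuum model of acetonitrile in place of the gas phase moves the barrier, counted from the separated molecules, by 0.3 kcal/mol: the two values count as about the same. Across the whole step, the calculation gives a reaction energy that comes to -28.4 kcal/mol in free energy (harmonic, 1 M) between the separate, relaxed molecules of the two sides at PBE0-D3(BJ)/def2-TZVP//B3LYP-D3(BJ)/def2-SVP in the gas phase. The last quantity is the free-energy barrier itself, and on the geometries optimised at B3LYP-D3(BJ)/def2-SVP, the saddle point's and those of the minima on both sides, the barrier in free energy (harmonic, 1 M) above the separated molecules in the gas phase comes to 20.1 kcal/mol at B3LYP-D3(BJ)/def2-SVP, 20.1 kcal/mol at B3LYP-D3(BJ)/6-31G(d), 27.1 kcal/mol at M06-2X/def2-TZVP, 17.8 kcal/mol at PBE0-D3(BJ)/def2-SVP and 21.2 kcal/mol at PBE0-D3(BJ)/def2-TZVP. The blind forecast of 27.0 kcal/mol for the barrier in free energy (harmonic, 1 M) above the separated molecules at PBE0-D3(BJ)/def2-TZVP//B3LYP-D3(BJ)/def2-SVP in the gas phase was 5.8 kcal/mol too high.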